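The forecaster thought at first sight that both molecules would be electron-poor; it reasoned that the nitro group on one and the aldehyde group on the other would each withdraw electrons. Let us write the step across the board: `O=[N+]([O-])/[CH:3]=[CH:9]/[CH:2]=[CH2:1].CC[C:7](C=O)=[CH2:5]>>CC[C@@:7]1(C=O)[CH2:1][CH:2]=[CH:9][C@H:3]([N+](=O)[O-])[CH2:5]1`. The step drawn here, read from left to right, is a Diels-Alder reaction. Partner A is `[CH2:1]=[CH:2]/[CH:9]=[CH:3]/[N+](=O)[O-]`, which bears C1, C2, C3 and C9, and partner B is `[CH2:5]=[C:7](C=O)CC`, which bears C5 and C7.

We stay with the drawing for a moment and read the labels off with care. C1 and C3 are the two ends of the four-carbon chain, and C5 and C7 are the two carbons of the other molecule's double bond. C3 carries the nitro group, C7 carries the ethyl group and the formyl group, and C1 and C5 are methylene ends. Two bonds form, C1-C7 and C3-C5, and a ring of six atoms closes. C2-C9 rises to a double bond, and C1-C2, C9-C3 and C7-C5 each drop to a single bond.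

Back to the forecaster's line of thought. The forecaster reasoned that such a pair would go without the electronic help that speeds a cycloaddition. It expected the electronic part of the barrier to pay for that. Bringing two molecules together should add an entropic cost on top in free energy. The forecaster concluded that these two costs would set its figure for the free-energy barrier.

The two new bonds were expected to form unequally. The forecaster judged that approach to C7 would be hard, since that carbon would become a quaternary center. It reasoned that the unsubstituted methylene at C5 would let C3-C5 close with little hindrance. The forecaster concluded that C3-C5 would be the shorter bond and that C1-C7 would lag behind. It pictured a transition state that would sit centrally along the path, with the ring partly formed.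

Now we turn to the calculation. The level is M06-2X/def2-TZVP//B3LYP-D3(BJ)/def2-SVP in the gas phase, the energies are given in free energy (low modes after Grimme, 1 atm) and a barrier is counted from the separated molecules, unless something else is named. What does it cost to reach the saddle point in electronic energy? The 18.5 kcal/mol of electronic energy to distort partner A, the 12.1 kcal/mol of electronic energy to distort partner B and the electronic interaction energy of -18.4 kcal/mol between them add up to the barrier of 12.2 kcal/mol in electronic energy above the separated molecules at B3LYP-D3(BJ)/def2-SVP in the gas phase. Of the two distortions, the electronic distortion energy of partner B at B3LYP-D3(BJ)/def2-SVP in the gas phase, 12.1 kcal/mol, is smaller than that of partner A, 18.5 kcal/mol. Turning to free energy, we arrive at a barrier that comes to 34.3 kcal/mol in free energy (low modes after Grimme, 1 atm) above the separated molecules at M06-2X/def2-TZVP//B3LYP-D3(BJ)/def2-SVP in the gas phase. The blind forecast of 31.0 kcal/mol for the barrier in free energy (low modes after Grimme, 1 atm) above the separated molecules at M06-2X/def2-TZVP//B3LYP-D3(BJ)/def2-SVP in the gas phase was 3.3 kcal/mol too low. For the step from one end to the other we write down a reaction energy of -21.3 kcal/mol in free energy (low modes after Grimme, 1 atm) between the separate, relaxed molecules of the two sides at M06-2X/def2-TZVP//B3LYP-D3(BJ)/def2-SVP in the gas phase. Along that path, the path has a single stage.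

Let us look at the saddle point itself. The optimised transition state is endo, with the formyl group s-cis to the C7-C5 double bond and the reacting atoms in a ring of six atoms. Here we agree on our terms: bond orders are Wiberg bond orders in the IAO basis and charges are IAO charges, at B3LYP-D3(BJ)/def2-SVP. The optimised structure has C1-C7 measuring 2.48 Å at the transition state. The forecast of 2.55 Å for C1-C7 was 0.07 Å too long, which counts as a hit. Next on the board stands C3-C5 measuring 2.09 Å. The forecast of 2.10 Å for C3-C5 was 0.01 Å too long, which counts as a hit. For scale, we note C1-C7 measuring 1.56 Å at the product end of the path and C3-C5 measuring 1.54 Å.

The bond orders come next. On the two new bonds the structure carries a C1-C7 bond order of 0.24 at the transition state and a C3-C5 bond order of 0.43. The four-carbon chain has moved as well, with a C2-C9 bond order of 1.38, a C1-C2 bond order of 1.55 and a C9-C3 bond order of 1.40. In partner B we find a C7-C5 bond order of 1.43. How far have the new bonds come? C1-C7 has made 25% of its change in bond order, and C3-C5 has made 43% of its change in bond order. C3-C5 is further along than C1-C7 at the transition state. We add the charge on each molecule to the board: partner A has given up 0.03 e of charge at the transition state, and partner B has taken up 0.03 e of charge at the transition state. Where does that place the saddle point on the path? The two forming bonds have made 34% of their change in bond order on average at the transition state. The blind forecast that the transition state would be central does not hold: the saddle point is early.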